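Study notes: diazo ring closure, one group changed. Reading the drawing of the phenyl member, `C[C:1](=[CH2:9])[C:4](c1ccccc1)=[N+:8]=[N-:6]`: C4 is the diazo carbon, bonded to N8, to C1 and to the phenyl group. N6 is the end nitrogen. C1 carries a methyl group and the terminal methylene carbon C9. The methyl member, `C[C:1](=[CH2:9])[C:4](C)=[N+:8]=[N-:6]`, has a methyl group on C4 in place of the phenyl group, and everything else is drawn alike.

Now the step as drawn: `C[C:1](=[CH2:9])[C:4](c1ccccc1)=[N+:8]=[N-:6]>>C[C:1]1=[C:4](c2ccccc2)[N:8]=[N:6][CH2:9]1`. The product has a five-membered ring. C9-N6 is the bond that forms; C1-C4 rises to a double bond, and C9-C1 and C4-N8 each drop to a single bond. The varied group is on neither end of C9-N6. It sits on C4, an end of C1-C4 and a ring atom bonded to N8 and C1, the neighbours of N6 and C9.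

What should the change do? The forecaster reasoned that a phenyl ring on C4 would delocalize negative charge at the diazo carbon in the reactant. It expected part of that stabilization to be lost as C4 becomes an alkene carbon. Next the forecaster pictured a folded chain with C9 near N6. It thought a phenyl group on C4 would be forced toward the methyl group on C1 and twisted out of conjugation. It reasoned that the phenyl reactant could stay extended and conjugated, so that the whole penalty would fall on the barrier. It judged any gain from conjugation with the new double bond to be the smaller effect. The forecaster concluded that the methyl member would have the lower barrier, and it guessed at the size of the gap.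

The level is ωB97M-V/def2-TZVP//B3LYP-D3(BJ)/def2-SVP in the gas phase and the energies are given in electronic energy, unless something else is named; a barrier is counted from the reactant at its lowest located minimum. The blind forecast that the methyl member would have the lower barrier does not hold: the barrier in electronic energy above the reactant at its lowest located minimum at ωB97M-V/def2-TZVP//B3LYP-D3(BJ)/def2-SVP in the gas phase for the methyl member, 26.0 kcal/mol, is higher than that for the phenyl member, 24.8 kcal/mol. On the size of the gap, the blind forecast of 2.5 kcal/mol for the gap by which the methyl member would lie below the other, both barriers taken in electronic energy above the reactant at its lowest located minimum at ωB97M-V/def2-TZVP//B3LYP-D3(BJ)/def2-SVP in the gas phase, came out 3.7 kcal/mol too large. The barrier in electronic energy above the reactant at its lowest located minimum at ωB97M-V/def2-TZVP//B3LYP-D3(BJ)/def2-SVP in the gas phase of the phenyl member lies 1.2 kcal/mol below that of the methyl member.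

Now each transition state, and the question that the change on C4 leads to: how far apart are the ends of C9-N6, and what charge sits on them? The charges are IAO charges and the bond orders are of Wiberg's kind, in the IAO basis, at B3LYP-D3(BJ)/def2-SVP. Phenyl beside methyl, the two members are about the same in the C9-N6 distance, the charge on C9 and the charge on N6, all at the transition state. As for the position on the path, the transition state is early in both members.

Where does the step end? With `CC1=C(c2ccccc2)N=NC1` for phenyl and `CC1=C(C)N=NC1` for methyl, each carrying the new ring. The reaction energy in electronic energy between the separate, relaxed molecules of the two sides at ωB97M-V/def2-TZVP//B3LYP-D3(BJ)/def2-SVP in the gas phase for the methyl member, -16.3 kcal/mol, and that for the phenyl member, -16.4 kcal/mol, are about the same. Last comes the pair of barriers again: the barrier in electronic energy above the reactant at its lowest located minimum at B3LYP-D3(BJ)/def2-SVP in the gas phase for the phenyl member, 23.9 kcal/mol, is lower than that for the methyl member, 25.7 kcal/mol.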